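`Fc1ccc([C:6]#[N+:9][O-:7])cc1.COC[CH:5]=[CH2:2]>>COC[C@H:5]1[C:6](c2ccc(F)cc2)=[N:9][O:7][CH2:2]1`

`[CH:6]#[N+:9][O-:7].COC[CH:5]=[CH2:2]>>COC[C@@H:5]1[CH:6]=[N:9][O:7][CH2:2]1`

Taken from left to right as drawn, each of the two reactions is a 1,3-dipolar cycloaddition of a nitrile oxide to an alkene.

Same in both members: the alkene on the left-hand side, with a terminal methylene carbon C2 double-bonded to C5 and a methoxymethyl group on C5. Same too is the reacting chain of the nitrile oxide beside it, C6, N9 and O7, with a triple bond C6-N9, a formal positive charge on N9 and a formal negative charge on O7.

Each left-hand side is two separate molecules. Each right-hand side is one molecule, built around a five-membered ring of C5, C6, N9, O7 and C2. For both reactions alike: C6-C5 forms and O7-C2 forms, which closes that ring. C5-C2 drops to a single bond. C6-N9 drops from a triple to a double bond. Both formal charges are gone on the right-hand side. No pair of atoms bonded on the left stands unbonded on the right.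

The one changed group is on C6. In the 4-fluorophenyl member, C6 carries a 4-fluorophenyl group; in the hydrogen member, it carries a hydrogen atom. On both sides of each reaction, that group stands directly on C6, itself one of the atoms whose bonds change. Inside the 4-fluorophenyl group, one ring carbon is bonded to C6, and the fluorine stands on the ring carbon opposite it, at the para position.

At neither level is a structure relaxed again: reactants and products stand as optimised at B3LYP-D3(BJ)/def2-SVP; both reaction energies are defined alike: the difference between the separate, relaxed molecules of the two sides, with the left-hand side subtracted; which member has the lower, that is the more negative, reaction energy is said only for differences above 1.0 kcal/mol; gas phase and electronic energy are common to the four reaction energies.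

At M06-2X/def2-TZVP, -47.1 kcal/mol is computed as the reaction energy of the 4-fluorophenyl member, -46.7 kcal/mol as that of the hydrogen member; with a difference of 0.4 kcal/mol no lower member is named.

The 4-fluorophenyl member's reaction energy at ωB97M-V/def2-TZVP amounts to -50.8 kcal/mol, the hydrogen member's to -49.2 kcal/mol: the 4-fluorophenyl member is lower in reaction energy by 1.6 kcal/mol.

The difference, the hydrogen member's reaction energy less the 4-fluorophenyl member's, is itself a reaction energy: that of a formal exchange, the hydrogen member's reaction run forwards and the 4-fluorophenyl member's run backwards.

As the level changes, the 4-fluorophenyl member's reaction energy shifts by -3.7 kcal/mol, the hydrogen member's by -2.5 kcal/mol; that takes the difference from +0.4 kcal/mol to +1.6 kcal/mol: a change of 1.2 kcal/mol.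

In this class, where 865 pairs of 961 reactions are counted, this change of level shifts a reaction energy by 4.3 kcal/mol and the difference within a pair by 0.3 kcal/mol, median sizes; in eight pairs out of ten the difference changes by at most 0.7 kcal/mol; 595 pairs can be ranked at M06-2X/def2-TZVP, and at ωB97M-V/def2-TZVP the ranking is unchanged in 561, reversed in none and lost, as too close, in 34; the pairs counted for the class include this pair.

In the case of one more pair from this class, take the difference at ωB97M-V/def2-TZVP to be its value at M06-2X/def2-TZVP: within 0.7 kcal/mol of that value eight times out of ten; the ranking is kept in 561 of 595 ranked pairs; a difference changes by 0.3 kcal/mol in the median, a reaction energy on its own shifts by 4.3 kcal/mol: at least twice as much; what is measured is the change of level, not the error of either level.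

Carried over unchanged, this pair's difference would be off by 1.2 kcal/mol, outside the 0.7 kcal/mol allowed; and a ranking is possible at ωB97M-V/def2-TZVP (the 4-fluorophenyl member lower) but not at M06-2X/def2-TZVP.

How often such an estimate holds was counted on some computed cases of the class; for further cases it may hold less often.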